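What does exchanging the 4-chlorophenyl group on sulfur for a methyl group do to the barrier and the transition state of this ring closure?

Both reactions start from the same partner, `CCC=[N+]=[N-]`, and in both this partner meets a cyano group bound to a sulfonyl sulfur. The reacting atoms carry the same labels in the two drawn reactions: `CC[CH:6]=[N+:1]=[N-:3].O=S(=O)(c1ccc(Cl)cc1)[C:8]#[N:7]>>CC[C@H:6]1[N:1]=[N:3][N:7]=[C:8]1S(=O)(=O)c1ccc(Cl)cc1` for the 4-chlorophenyl member and `CC[CH:6]=[N+:1]=[N-:3].CS(=O)(=O)[C:8]#[N:7]>>CC[C@@H:6]1[N:1]=[N:3][N:7]=[C:8]1S(C)(=O)=O` for the methyl member. In each, C6-C8 forms between the chain carbon and the cyano carbon, and N3-N7 forms between the terminal nitrogen and the cyano nitrogen. Two bonds form, a ring of five atoms closes, C6-N1 drops to a single bond, and N7-C8 drops from a triple to a double bond.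

One thing differs: the group on the sulfur. That sulfur stands on C8, an atom that gains a bond. The varied group is bound to the sulfur, and none of its own bonds forms or breaks. Three questions are open. How high is the barrier in each member? How far has each new bond come at the transition state? Where does each step end?

A word on the numbers comes ahead of the answers: energies are given in electronic energy at ωB97M-V/def2-TZVP//B3LYP-D3(BJ)/def2-SVP in the gas phase and a barrier is counted from the separated molecules, unless something else is named. For this pair, the calculation finds that going from the 4-chlorophenyl member to the methyl member lowers the barrier in electronic energy above the separated molecules at ωB97M-V/def2-TZVP//B3LYP-D3(BJ)/def2-SVP in the gas phase by 1.3 kcal/mol, from 2.9 kcal/mol to 1.6 kcal/mol.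

Now the two transition states. In each member the reacting atoms form a ring of five atoms. C8 carries the sulfur. The bond to look at is C6-C8, and then N3-N7. The optimised saddle points have lengths of 2.03 Å for C6-C8 and 2.57 Å for N3-N7 at the transition state of the 4-chlorophenyl member, beside lengths of 2.04 Å for C6-C8 and 2.60 Å for N3-N7 at the transition state of the methyl member.

How far has each bond come? Here the bond orders are of Wiberg's kind, in the IAO basis, at B3LYP-D3(BJ)/def2-SVP. On this measure, the two members are about the same in the C6-C8 distance, the share of its change in bond order that C6-C8 has made and the share of its change in bond order that N3-N7 has made, all at the transition state. Which new bond has come further within each member? C6-C8 is further along than N3-N7 at the transition state of the 4-chlorophenyl member, and at the transition state of the methyl member, C6-C8 is further along than N3-N7. Where on the path do these saddle points stand? Computed, the transition state is early in both members.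

As for the end of the step, the reaction energy in electronic energy between the separate, relaxed molecules of the two sides at ωB97M-V/def2-TZVP//B3LYP-D3(BJ)/def2-SVP in the gas phase for the 4-chlorophenyl member, -28.8 kcal/mol, and that for the methyl member, -29.7 kcal/mol, are about the same.

What do the barriers look like with the energies taken at the level of the geometries? In the calculation, the barrier in electronic energy above the separated molecules at B3LYP-D3(BJ)/def2-SVP in the gas phase for the 4-chlorophenyl member, -4.0 kcal/mol, is higher than that for the methyl member, -5.5 kcal/mol.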